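A: Begin with what the forecaster could see. It had the four-membered ring ketone `C[C@@H:7]1[C:4](=O)[C@H:2](C)[CH2:8]1`, the two products `C[CH:2]=[CH2:8]` and `C[CH:7]=[C:4]=O`, and the list of bonds that change. It had no number of the calculation.

B: What do the drawn structures alone say?

A: The ring holds four carbon atoms: C4, C2, C8 and C7. C4 carries the oxygen. C2 and C7 each carry a methyl group, and C8 is the ring methylene. C2-C4 breaks and C7-C8 breaks. C2-C8 rises to a double bond in the alkene fragment, and C7-C4 rises to a double bond in the fragment that keeps the oxygen.

B: How did the forecaster get from there to lengths?

A: The forecaster reasoned that the step is the reverse of an addition in which the bond to the central carbon of the oxygen-bearing partner forms ahead of the other. Run backwards, C7-C8 should be the bond stretched further at the saddle point. It reasoned that C2-C4 would stay comparatively short, since C4 would keep some bonding to C2.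

B: And the height?

A: The forecaster thought that breaking two carbon-carbon single bonds in one step would be costly, with only partial repayment expected from the growing double bonds. It expected the two methyl groups to bring the cost down somewhat.

B: Where on the path did it put the saddle point?

A: The forecaster judged that both breaking bonds would be partly gone and the double bonds partly made, so it expected a point in the middle of the path.

B: Now the calculation. Geometry to start with.

A: The ring begins with C2-C4 at 1.53 Å at the reactant end of the path and C7-C8 at 1.56 Å. The saddle point shows lengths of 1.77 Å for C2-C4 and 2.55 Å for C7-C8 at the transition state, with a single imaginary frequency of 336i cm-1.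

B: Do the bond orders tell the two bonds apart as well?

A: A word on definitions: the bond orders are of Wiberg's kind, in the IAO basis and the charges are IAO charges, at B3LYP-D3(BJ)/def2-SVP. On that footing, the bond order of C7-C8 at the transition state, 0.28, is smaller than that of C2-C4, 0.57. The partners that gain are C2-C8 with a bond order of 1.29 at the transition state and C7-C4 with a bond order of 1.39.

B: How far along is each breaking bond?

A: C2-C4 stands at 40% of its change in bond order, and C7-C8 stands at 71% of its change in bond order. On average the two breaking bonds stand at 56% of their change in bond order. The calculation also gives a synchronicity of 0.71 at the transition state, and the path has a single stage.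

B: Which stretch carries the imaginary mode?

A: Of the stretching of the two breaking bonds in the imaginary mode, C2-C4 makes up 89%.

B: Then the energies. What is the convention?

A: Throughout, energies are given in electronic energy at ωB97M-V/def2-TZVP//B3LYP-D3(BJ)/def2-SVP in the gas phase, unless something else is named, and a barrier is counted from the minimum at the reactant end of the path. The calculation gives a 54.8 kcal/mol barrier in electronic energy above the minimum at the reactant end of the path at ωB97M-V/def2-TZVP//B3LYP-D3(BJ)/def2-SVP in the gas phase. For the whole step it gives a reaction energy of 27.3 kcal/mol in electronic energy between the minima at the two ends of the path at ωB97M-V/def2-TZVP//B3LYP-D3(BJ)/def2-SVP in the gas phase.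

B: Go through the guesses one at a time. The height?

A: On the height, the blind forecast of 53.0 kcal/mol for the barrier in electronic energy above the minimum at the reactant end of the path at ωB97M-V/def2-TZVP//B3LYP-D3(BJ)/def2-SVP in the gas phase came out 1.8 kcal/mol too low, which counts as a hit.

B: The bond at the carbonyl carbon?

A: There, the blind forecast of 2.00 Å for C2-C4 at the transition state came out 0.23 Å too long.

B: The other breaking bond?

A: For that one, the forecast of 2.40 Å for C7-C8 came out 0.15 Å too short, which counts as a hit.

B: And the place of the saddle point?

A: On that, the blind forecast that the transition state would be central holds: this is a central transition state.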